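`C[N:8](C)Cc1ccccc1Cl.N#C[CH2:1][Br:7]`

Let us begin with what sits on the two reacting atoms. N8 is a neutral nitrogen with three carbon groups on it: two methyl groups and a benzyl group whose ring has a chlorine on the carbon next to the one that bears the benzylic methylene. C1 is a methylene carbon with a cyano group on one side and Br7 on the other. We write the step across the board: `C[N:8](C)Cc1ccccc1Cl.N#C[CH2:1][Br:7]>>C[N+:8](C)(Cc1ccccc1Cl)[CH2:1]C#N.[Br-:7]`. Reading from left to right, N8-C1 forms and C1-Br7 breaks. On the right N8 bears a formal positive charge and Br7 stands alone as bromide. The step drawn here, read from left to right, is a Menshutkin reaction (an amine with an alkyl halide).

What should these groups do? The forecaster reasoned that the cyano group next to C1 should ease the attack of N8 and lower the barrier. It thought that bromide should be a good leaving group and that the polar medium should help the separating charges. The forecaster assumed that the groups around N8 would slow the attack to a moderate degree. The forecaster inferred a figure for the barrier from these points. The forecaster reasoned that a neutral pair going over to a charged pair should pass a late transition state. The forecaster expected C1-Br7 to change before N8-C1. It thought the path would run in one stage through one transition state, with no intermediate along the way.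

Now we turn to the calculation. Energies are given in electronic energy at B3LYP-D3(BJ)/ma-def2-SVP (with p functions on hydrogen) in a conductor-like polarizable continuum model of acetonitrile, unless something else is named, and a barrier is counted from the complex of the two partners; the geometries were optimised in that medium too. Bond orders are Wiberg bond orders in the IAO basis.

The board now needs the distances around C1, the carbon between N8 and Br7. At 5% of the stretch of the path in which the bonds change the electronic energy at B3LYP-D3(BJ)/ma-def2-SVP (with p functions on hydrogen) in a conductor-like polarizable continuum model of acetonitrile is 2.7 kcal/mol above the complex of the two partners, with N8-C1 at 2.57 Å (bond order 0.07), C1-Br7 at 2.09 Å (0.84).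

Where does the transition state lie? The transition state lies at 40% of the stretch of the path in which the bonds change.

How high does the path go there? The calculation gives a barrier in electronic energy above the complex of the two partners at B3LYP-D3(BJ)/ma-def2-SVP (with p functions on hydrogen) in a conductor-like polarizable continuum model of acetonitrile that comes to 8.1 kcal/mol. Beside it we set a barrier in electronic energy above the complex of the two partners at ωB97M-V/def2-TZVP//B3LYP-D3(BJ)/ma-def2-SVP (with p functions on hydrogen) in a conductor-like polarizable continuum model of acetonitrile that comes to 14.8 kcal/mol. For the height, the blind forecast of 21.0 kcal/mol for the barrier in electronic energy above the complex of the two partners at B3LYP-D3(BJ)/ma-def2-SVP (with p functions on hydrogen) in a conductor-like polarizable continuum model of acetonitrile lies 12.9 kcal/mol over the calculated value. The blind forecast that the transition state would be late does not hold: judged by how far the bond changes have come, the transition state is early. Next on the board, the sequence of the two bond changes: the forecast that C1-Br7 would change before N8-C1 along the path has the bond orders leaning in its favour: they put C1-Br7 ahead, though the lead is not wide enough on every measure for a firm call.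

We come back to N8-C1 and C1-Br7 once more, on the other side of the transition state. At 51% of the stretch of the path in which the bonds change the electronic energy at B3LYP-D3(BJ)/ma-def2-SVP (with p functions on hydrogen) in a conductor-like polarizable continuum model of acetonitrile is 7.0 kcal/mol above the complex of the two partners, with N8-C1 at 2.12 Å (bond order 0.43), C1-Br7 at 2.51 Å (0.38). The point at 51% of that stretch is not the path's end: its energy stands 31.2 kcal/mol above the minimum at the product end of the path. Across the whole path we have a -24.2 kcal/mol reaction energy in electronic energy between the minima at the two ends of the path at B3LYP-D3(BJ)/ma-def2-SVP (with p functions on hydrogen) in a conductor-like polarizable continuum model of acetonitrile. The blind forecast that the path would run in one stage holds: the path runs in one stage.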